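`O=c1o[cH:8][cH:7][cH:5][cH:6]1.CN(C)C(=O)[CH:1]=[CH2:3]>>CN(C)C(=O)[C@H:1]1[C@H:8]2OC(=O)[C@H:6]([CH:5]=[CH:7]2)[CH2:3]1`

`O=c1o[cH:8][cH:7][cH:5][cH:6]1.C1CC1[CH:1]=[CH2:3]>>O=C1O[C@H:8]2[CH:7]=[CH:5][C@@H:6]1[CH2:3][C@H:1]2C1CC1`

Read from left to right, both reactions drawn here are of one class: each is a Diels-Alder reaction of a 2-pyrone with an alkene.

Same in both: the pyrone and the way it gets joined to its partner. The pyrone is a six-membered lactone ring. Going round from the carbonyl carbon: ring oxygen, C8, C7, C5, C6, and back to the carbonyl carbon. So C8 sits on the ring oxygen and C6 on the carbonyl carbon, and the drawn double bonds are C7-C8 and C6-C5. The partner is an alkene with one substituent: C3 is the bare methylene end, C1 the carbon carrying the group. Two bonds form, C6-C3 and C8-C1, and no bond breaks. C3-C1, C6-C5 and C7-C8 each drop to a single bond, and C5-C7 rises to a double bond.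

The one group that changes sits on C1: the dimethylcarbamoyl member has the dimethylcarbamoyl group there, attached through its carbonyl carbon, and the cyclopropyl member has a three-membered carbon ring, attached through a ring carbon. Either way the group is directly on an atom that gains a bond. Each product is a bicycle with bridgeheads C8 and C6, linked by three two-atom bridges: ring oxygen with carbonyl carbon, C7 with C5, and C1 with C3. The group stays on C1, next to bridgehead C8.

A gap is called only where it is larger than 1.0 kcal/mol; each structure is the one optimised in the gas phase, and the solvent model is laid on it by a single point; the numbers compared are electronic energies at B3LYP-D3(BJ)/def2-SVP; the zero of both barriers is the separated molecules.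

In the gas phase the barrier is 14.3 kcal/mol for the dimethylcarbamoyl member and 17.6 kcal/mol for the cyclopropyl member; between the two lies a gap of 3.3 kcal/mol, the dimethylcarbamoyl member being the lower.

In a conductor-like polarizable continuum model of toluene one finds a barrier of 14.1 kcal/mol for the dimethylcarbamoyl member and of 18.0 kcal/mol for the cyclopropyl member: the dimethylcarbamoyl member has the lower one, by 3.9 kcal/mol.

The barriers move by -0.2 kcal/mol for the dimethylcarbamoyl member and by +0.4 kcal/mol for the cyclopropyl member between the gas phase and the conductor-like model of toluene: the gap (the cyclopropyl member's barrier less the dimethylcarbamoyl member's) goes from +3.3 kcal/mol to +3.9 kcal/mol and so moves by 0.6 kcal/mol.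

Among 178 counted pairs that 125 reactions of the class form, the median size of a barrier's move is 0.3 kcal/mol, that of a gap's move 0.3 kcal/mol; 0.6 kcal/mol or less holds for eight of ten gaps; the order that is called in the gas phase, in 128 pairs, stands in the conductor-like model of toluene in 120, is turned round in none and is too close to call in 8; this pair is among those counted.

As for a further pair of this class, the gap in the gas phase stands for the gap in the conductor-like model of toluene, give or take 0.6 kcal/mol in eight cases of ten; the barriers themselves move no further in this class: 0.3 kcal/mol in the median against 0.3 kcal/mol; what is counted is how the change of medium carries through a pair, not the error of the continuum model.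

For this pair the gap's move is 0.6 kcal/mol: within the 0.6 kcal/mol of eight in ten; the pair's order holds: the dimethylcarbamoyl member has the lower barrier in the gas phase and in the conductor-like model of toluene.

How often such an estimate holds was counted on some computed cases of the class; for further cases it may hold less often.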